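Two bonds change in `C[S:4]Cc1ccccc1Cl.C=C[CH2:8][Br:2]>>C=C[CH2:8][S@+:4](C)Cc1ccccc1Cl.[Br-:2]`: S4-C8 forms and C8-Br2 breaks. As drawn, from left to right, this step is a bimolecular alkylation of a sulfide by an alkyl halide to a sulfonium salt. The sulfur S4 bears a methyl group and a benzyl group, whose ring has a chlorine on the carbon next to the point of attachment. C8 is the methylene end of the allyl unit, bonded to Br2 as drawn. In the product S4 has three carbon substituents and a formal positive charge, and Br2 ends as an anion.

For my own later reference: how high is this barrier? Which number do I mean when I say "the barrier", in what kind of energy, and counted from which starting point?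

Convention for everything below: barriers are counted from the separated molecules; unless something else is named they are given in electronic energy, in a conductor-like polarizable continuum model of acetonitrile, at ωB97M-V/def2-TZVP//B3LYP-D3(BJ)/ma-def2-SVP (with p functions on hydrogen); the geometries were optimised in that medium too. Start with the bare electronic energy, where the saddle point comes out at a barrier of 15.5 kcal/mol in electronic energy above the separated molecules at ωB97M-V/def2-TZVP//B3LYP-D3(BJ)/ma-def2-SVP (with p functions on hydrogen) in a conductor-like polarizable continuum model of acetonitrile. Next on the ladder is zero-point energy, and the calculation gives a barrier of 15.7 kcal/mol in electronic energy with zero-point energy above the separated molecules at ωB97M-V/def2-TZVP//B3LYP-D3(BJ)/ma-def2-SVP (with p functions on hydrogen) in a conductor-like polarizable continuum model of acetonitrile. Enthalpy is the following rung, with a barrier of 16.1 kcal/mol in enthalpy above the separated molecules at ωB97M-V/def2-TZVP//B3LYP-D3(BJ)/ma-def2-SVP (with p functions on hydrogen) in a conductor-like polarizable continuum model of acetonitrile. Then comes free energy in its harmonic version, where the step carries a barrier of 26.6 kcal/mol in free energy (harmonic, 1 atm) above the separated molecules at ωB97M-V/def2-TZVP//B3LYP-D3(BJ)/ma-def2-SVP (with p functions on hydrogen) in a conductor-like polarizable continuum model of acetonitrile.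

Now the vibrations get a second look: each vibration's entropy is taken between that of a harmonic oscillator and that of a free rotor, the softer the vibration the closer to the rotor, and the rest of the vibrational treatment stays harmonic. With that treatment in place the step has a barrier of 28.4 kcal/mol in free energy (low modes after Grimme, 1 atm) above the separated molecules at ωB97M-V/def2-TZVP//B3LYP-D3(BJ)/ma-def2-SVP (with p functions on hydrogen) in a conductor-like polarizable continuum model of acetonitrile. The standard state is the remaining switch, and the molar one gives a barrier of 24.7 kcal/mol in free energy (harmonic, 1 M) above the separated molecules at ωB97M-V/def2-TZVP//B3LYP-D3(BJ)/ma-def2-SVP (with p functions on hydrogen) in a conductor-like polarizable continuum model of acetonitrile. Keeping the low modes after Grimme, that same molar state gives a barrier of 26.5 kcal/mol in free energy (low modes after Grimme, 1 M) above the separated molecules at ωB97M-V/def2-TZVP//B3LYP-D3(BJ)/ma-def2-SVP (with p functions on hydrogen) in a conductor-like polarizable continuum model of acetonitrile.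

All of these count from the separated molecules, `CSCc1ccccc1Cl` and `C=CCBr`. The two partners also form a complex, a minimum at the reactant end of the path. Where does the saddle point stand from there? Its electronic energy gives a barrier of 18.2 kcal/mol in electronic energy above the complex of the two partners at ωB97M-V/def2-TZVP//B3LYP-D3(BJ)/ma-def2-SVP (with p functions on hydrogen) in a conductor-like polarizable continuum model of acetonitrile. In enthalpy the figure is a barrier of 17.5 kcal/mol in enthalpy above the complex of the two partners at ωB97M-V/def2-TZVP//B3LYP-D3(BJ)/ma-def2-SVP (with p functions on hydrogen) in a conductor-like polarizable continuum model of acetonitrile. Harmonic free energy gives a barrier of 19.7 kcal/mol in free energy (harmonic, 1 atm) above the complex of the two partners at ωB97M-V/def2-TZVP//B3LYP-D3(BJ)/ma-def2-SVP (with p functions on hydrogen) in a conductor-like polarizable continuum model of acetonitrile. With the low modes after Grimme the step shows a barrier of 18.7 kcal/mol in free energy (low modes after Grimme, 1 atm) above the complex of the two partners at ωB97M-V/def2-TZVP//B3LYP-D3(BJ)/ma-def2-SVP (with p functions on hydrogen) in a conductor-like polarizable continuum model of acetonitrile.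

And how far apart do the two zeros lie? Counted from the complex of the two partners the barrier in electronic energy at B3LYP-D3(BJ)/ma-def2-SVP (with p functions on hydrogen) in a conductor-like polarizable continuum model of acetonitrile is 3.8 kcal/mol higher than counted from the separated molecules. The depth of the complex is no sharp number here: in a double-zeta basis close partners borrow each other's basis functions, and that lowers both the complex and the transition state by a few kcal/mol against the separated molecules.

Last comes where the step leads: `C=CC[S@+](C)Cc1ccccc1Cl` with `[Br-]`. The step has a -8.3 kcal/mol reaction energy in electronic energy between the minima at the two ends of the path at ωB97M-V/def2-TZVP//B3LYP-D3(BJ)/ma-def2-SVP (with p functions on hydrogen) in a conductor-like polarizable continuum model of acetonitrile. The path shows a -8.9 kcal/mol reaction energy in electronic energy between the minima at the two ends of the path at B3LYP-D3(BJ)/ma-def2-SVP (with p functions on hydrogen) in a conductor-like polarizable continuum model of acetonitrile.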